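Student: when somebody quotes "the barrier" of this rearrangement, which number do they mean?

Look at the structures before any number. In `Br[C:5]([CH2:8][CH2:1][CH:4]=[CH2:7])=[CH2:3]` a bromine sits on C5, an alkene carbon joined to the methylene end C3 and to the chain carbon C8. At the other end stands a plain vinyl group, C4 and C7. In the step C7-C3 forms and C1-C8 breaks. C4-C1 rises to a double bond and C8-C5 rises to a double bond. C7-C4 drops to a single bond and C5-C3 drops to a single bond. The six reacting carbons form a ring at the transition state, in a chair shape. The bromine stays on C5, and the product `C=CCCC(=C)Br` has the same connectivity as the reactant.

The forecaster reasoned that a step leading back to the same compound should leave the energy unchanged. For the climb, the forecaster thought of the parent rearrangement without any substituent as its starting value. It reasoned that bromine, placed next to the breaking bond, would weakly stabilize the character developing there, so the barrier should come down slightly from that value.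

Now a convention is needed: energies are given in electronic energy at ωB97M-V/def2-TZVP//B3LYP-D3(BJ)/def2-SVP in the gas phase, unless something else is named, and a barrier is counted from the reactant at its lowest located minimum. On the energy balance, the blind forecast of 0.0 kcal/mol for the reaction energy in electronic energy between the separate, relaxed molecules of the two sides at ωB97M-V/def2-TZVP//B3LYP-D3(BJ)/def2-SVP in the gas phase came out exactly right, which counts as a hit. The calculation gives a 35.3 kcal/mol barrier in electronic energy above the reactant at its lowest located minimum at ωB97M-V/def2-TZVP//B3LYP-D3(BJ)/def2-SVP in the gas phase. On the climb, the blind forecast of 33.0 kcal/mol for the barrier in electronic energy above the reactant at its lowest located minimum at ωB97M-V/def2-TZVP//B3LYP-D3(BJ)/def2-SVP in the gas phase came out 2.3 kcal/mol too low.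

Next, the kind of energy. According to the calculation, going from electronic energy to electronic energy with zero-point energy moves the barrier, counted from the reactant at its lowest located minimum, by 0.3 kcal/mol, which counts as about the same. The thermal terms lead to a 34.3 kcal/mol barrier in enthalpy above the reactant at its lowest located minimum at ωB97M-V/def2-TZVP//B3LYP-D3(BJ)/def2-SVP in the gas phase. For the free energy, going from electronic energy to free energy (harmonic, 1 atm) raises the barrier, counted from the reactant at its lowest located minimum, by 1.4 kcal/mol. With the low modes treated separately the calculation gives a 36.1 kcal/mol barrier in free energy (low modes after Grimme, 1 atm) above the reactant at its lowest located minimum at ωB97M-V/def2-TZVP//B3LYP-D3(BJ)/def2-SVP in the gas phase. The standard state of a free energy for dissolved species is a fixed reference concentration of one mole per litre in place of a reference pressure. With that state the calculation gives a 36.1 kcal/mol barrier in free energy (low modes after Grimme, 1 M) above the reactant at its lowest located minimum at ωB97M-V/def2-TZVP//B3LYP-D3(BJ)/def2-SVP in the gas phase.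

Then the level of theory: on this one geometry the barrier in electronic energy above the reactant at its lowest located minimum in the gas phase comes to 30.9 kcal/mol at B3LYP-D3(BJ)/def2-SVP, 33.1 kcal/mol at M06-2X/def2-SVP, 33.4 kcal/mol at M06-2X/def2-TZVP, 29.4 kcal/mol at PBE0-D3(BJ)/def2-TZVP and 35.3 kcal/mol at ωB97M-V/def2-TZVP. Against the geometry's own level, going from B3LYP-D3(BJ)/def2-SVP to M06-2X/def2-TZVP//B3LYP-D3(BJ)/def2-SVP, in electronic energy in the gas phase, raises the barrier by 2.5 kcal/mol, whereas going from B3LYP-D3(BJ)/def2-SVP to PBE0-D3(BJ)/def2-TZVP//B3LYP-D3(BJ)/def2-SVP, in electronic energy in the gas phase, lowers the barrier by 1.4 kcal/mol. The media come at the end: going from the gas phase to the SMD (solvation model based on density) continuum model of acetonitrile at B3LYP-D3(BJ)/def2-SVP, in electronic energy, moves the barrier by 0.9 kcal/mol, which counts as about the same, and going from the gas phase to a conductor-like polarizable continuum model of toluene at B3LYP-D3(BJ)/def2-SVP, in electronic energy, moves the barrier by 0.1 kcal/mol, which counts as about the same.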